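The bonds to be made and broken are read from the labels of the reaction as drawn: `O=c1o[cH:7][c:4](C(F)(F)F)[cH:9][cH:6]1.FC(F)[C:5]#[CH:8]>>O=C1O[C@H:7]2[C:4](C(F)(F)F)=[CH:9][C@@H:6]1[C:5](C(F)F)=[CH:8]2`. The step drawn here, read from left to right, is a Diels-Alder reaction of a 2-pyrone with an alkyne. Two bonds have to be made, C6-C5 and C7-C8; every bond of the reactants stays between the same atoms, and four of them change their order. The pyrone `O=c1[cH:6][cH:9][c:4](C(F)(F)F)[cH:7]o1` is a six-membered ring of five carbons and one oxygen, with a carbonyl group at one ring carbon. The alkyne `[CH:8]#[C:5]C(F)F` is a terminal alkyne of three carbons. In the ring, C6 is bonded to the carbonyl carbon and C7 to the ring oxygen, and these two carbons, each bearing one hydrogen, are the ends of the diene C7, C4, C9, C6. C4, an inner carbon of that diene and bonded to C7, carries the trifluoromethyl group; C9, bonded to C6, carries one hydrogen. On the alkyne, C5 carries the difluoromethyl group and C8 carries one hydrogen. As drawn, the substituted alkyne carbon C5 goes to C6, next to the carbonyl carbon, and the unsubstituted end C8 goes to C7, next to the ring oxygen.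

Written with localised double bonds, the pyrone has C4-C7 and C6-C9 as double bonds and C9-C4 as a single bond between them. In the same step C4-C7 drops to a single bond, C6-C9 drops to a single bond, and C9-C4 rises to a double bond. The triple bond C5-C8 of the alkyne becomes a double bond. In the product `O=C1O[C@@H:7]2[CH:8]=[C:5](C(F)F)[C@H:6]1[CH:9]=[C:4]2C(F)(F)F`, C6 and C7 are the bridgeheads. Three bridges of two atoms each link them: C9 and C4 with their double bond, C5 and C8 with theirs, and the carbonyl carbon with the ring oxygen. The bond from C6 to the carbonyl carbon and the bond from C7 to the ring oxygen stay in place from reactant to product. The trifluoromethyl group stays on C4 and the difluoromethyl group on C5, so each stands on a double bond of the product, C4 next to C7 and C5 next to C6.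

A bond's progress is the share made of its change in Wiberg bond order from end to end of the path; the energies, electronic, in the gas phase, at B3LYP-D3(BJ)/def2-SVP, count from the complex of the two partners. This step's barrier is 23.8 kcal/mol and its reaction energy -35.6 kcal/mol. At the saddle point C6-C5 measures 2.32 Å (bond order 0.28) and C7-C8 measures 2.16 Å (bond order 0.36). On the mean the two forming bonds have come 32% of their way at the saddle point; the 157 steps of its class computed alike show a median of 33%, eight of ten between 31% and 35%: this step lies at the lower edge of that span, within a point of its end. Cut in two at their median reaction energy, -31.9 kcal/mol, these steps part so: the more downhill half has its saddle points at a median of 32%, the other half at 34%: in this class the bonds have come less far at the saddle points of the more downhill steps; this step is of the more downhill half. Three classes computed alike, in the order of their median reaction energies, each with that median and with the median of how far the bonds have come at its saddle points: 154 steps of the kind a 1,3-dipolar cycloaddition of an azide to an alkyne: -66.5 kcal/mol, 22%; this step's own class, 157 steps: -31.9 kcal/mol, 33%; 256 steps of the kind a loss of dinitrogen from a 2,5-disubstituted tetrazole to a nitrile imine: +19.1 kcal/mol, 68%. A next step of this step's class has 2 points to allow for around the class's median: eight of ten or more of its steps keep within that; less far the more downhill that next step is.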